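Question: how does the step `C=[C:2]=[CH:1][C-:7]=[NH2+:5].[CH4:6]>>C=[CH:2]/[CH:1]=[C:7](/[NH2:5])[CH3:6]` run, and what barrier does each of the three levels of theory give for its saddle point?

Answer. In `C=[C:2]=[CH:1][C-:7]=[NH2+:5]` the carbon C7 carries a formal negative charge and has two neighbours: the nitrogen N5, which bears two hydrogens and the formal positive charge, and the carbon C1, which bears one hydrogen. C1 is drawn with a double bond to C2, and C2 is the middle carbon of an allene unit that ends in a methylene group. The partner is methane, `[CH4:6]`, with the hydrogen H6 on C6.

The product `C=[CH:2]/[CH:1]=[C:7](/[NH2:5])[CH3:6]` tells which bonds change. C6-H6 breaks. C6-C7 forms, and the methyl group ends up on C7 beside the amino group. C2-H6 forms, which places the hydrogen on the former allene centre. As drawn, C7-N5 drops to a single bond, C7-C1 rises to a double bond, and C1-C2 drops to a single bond. At the saddle point five of the six named atoms form a ring, namely C7, C1, C2, H6 and C6. N5 lies outside that ring, and with it the bond C7-N5.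

How high is the barrier at the level that gave the geometries, and what do the two other levels give as single points? As for the convention, the level is B3LYP-D3(BJ)/def2-SVP in the gas phase and the energies are given in electronic energy, unless something else is named; a barrier is counted from the separated molecules. Level by level, keeping the structures of the saddle point and of the minima on both sides as B3LYP-D3(BJ)/def2-SVP gave them, the barrier in electronic energy above the separated molecules in the gas phase is 39.7 kcal/mol at B3LYP-D3(BJ)/def2-SVP, 43.6 kcal/mol at B3LYP/def2-SVP and 50.4 kcal/mol at ωB97M-V/def2-TZVP.

Now the shifts against the level of the geometries, in the same order. For the level that has the same basis set, set against B3LYP-D3(BJ)/def2-SVP, B3LYP/def2-SVP//B3LYP-D3(BJ)/def2-SVP raises the barrier, counted from the separated molecules, by 3.9 kcal/mol, both in electronic energy in the gas phase. For the remaining level, set against B3LYP-D3(BJ)/def2-SVP, ωB97M-V/def2-TZVP//B3LYP-D3(BJ)/def2-SVP raises the barrier, counted from the separated molecules, by 10.7 kcal/mol, both in electronic energy in the gas phase.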